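`C[Si](C)(C)[C:8]1=[C:7](C)[CH2:1][N:9]=[N:2][CH2:5]1>>C[Si](C)(C)[C:8]([C:7](C)=[CH2:1])=[CH2:5].[N:2]#[N:9]`

`C[C:7]1=[C:8](F)[CH2:5][N:2]=[N:9][CH2:1]1>>C[C:7]([C:8](F)=[CH2:5])=[CH2:1].[N:2]#[N:9]`

Taken from left to right as drawn, the one reaction is a retro-Diels-Alder loss of dinitrogen from a 3,6-dihydropyridazine to a diene and so is the other.

The single change between the two reactions is the group on C8: a trimethylsilyl group, bound through silicon, in the trimethylsilyl member, and a fluorine atom in the fluoro member. On the left-hand side of each reaction stands one molecule, a six-membered ring that holds two neighbouring nitrogen atoms and one carbon-carbon double bond. On the right-hand side stand two molecules, an open-chain diene and dinitrogen. The bond changes are those of both members. C5-N2 breaks, and C1-N9 breaks. N9-N2 rises to a triple bond. C5-C8 rises to a double bond, C7-C1 rises to a double bond, and C8-C7 drops to a single bond. On the left-hand side, the changed group stands on a doubly bound ring carbon, C8. That carbon is directly bonded to C5, which carries N2, and lies two bonds from C1, which carries N9. On the right-hand side, the changed group stands on C8 as an inner carbon of the diene. Both C5-C8 and C8-C7 end on this atom, which therefore bears the group directly on an atom whose bonds change.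

Two reaction energies within 1.0 kcal/mol of each other are too close to call; otherwise the more negative one is named as the lower; one definition serves both members: right-hand side less left-hand side, taken between the separate, relaxed molecules of the two sides; only the level changes; the reaction energies stay electronic and in the gas phase; the four numbers rest on the structures optimised at B3LYP-D3(BJ)/def2-SVP.

The trimethylsilyl member's reaction energy at B3LYP/def2-SVP amounts to -31.0 kcal/mol, the fluoro member's to -36.9 kcal/mol: a difference of 5.9 kcal/mol, and the fluoro member lies lower.

For the reaction energy at B3LYP-D3(BJ)/def2-SVP the calculation returns -27.3 kcal/mol for the trimethylsilyl member and -33.4 kcal/mol for the fluoro member; the two differ by 6.1 kcal/mol, with the fluoro member the lower.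

The difference, the fluoro member's reaction energy less the trimethylsilyl member's, is itself a reaction energy: that of a formal exchange, the fluoro member's reaction run forwards and the trimethylsilyl member's run backwards.

Putting B3LYP-D3(BJ)/def2-SVP in place of B3LYP/def2-SVP shifts the trimethylsilyl member's reaction energy by +3.7 kcal/mol and the fluoro member's by +3.5 kcal/mol; the difference between the two changes by 0.2 kcal/mol, from -5.9 kcal/mol to -6.1 kcal/mol.

For 315 pairs from 253 reactions of the class, this change of level shifts a reaction energy by 4.3 kcal/mol and the difference within a pair by 0.4 kcal/mol, median sizes; in eight pairs out of ten the difference changes by at most 0.9 kcal/mol; for the 237 pairs that can be ranked at B3LYP/def2-SVP, the ranking at B3LYP-D3(BJ)/def2-SVP is the same in 217, reversed in none and too close to call in 20; this pair is part of that count.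

On a further pair from this class, the difference at B3LYP-D3(BJ)/def2-SVP can be put equal to the one at B3LYP/def2-SVP, a rule that is off by 0.9 kcal/mol or less eight times out of ten; the ranking is kept in 217 of 237 ranked pairs; one reaction energy alone shifts by 4.3 kcal/mol in the median, at least double the 0.4 kcal/mol of a difference; the 0.9 kcal/mol reflects how the differences scatter, not how accurate either level is.

Carried over unchanged, this pair's difference would be off by 0.2 kcal/mol, within the 0.9 kcal/mol allowed; the fluoro member stays the lower member, at B3LYP/def2-SVP and at B3LYP-D3(BJ)/def2-SVP.

How often such an estimate holds was counted on some computed cases of the class; for further cases it may hold less often.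

With the geometries unchanged, a better level, ωB97M-V/def2-TZVP, gives reaction energies of -33.5 kcal/mol for the trimethylsilyl member and -38.9 kcal/mol for the fluoro member.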